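I start with what is drawn. The hydrogen member is `O=[C:8]1[O:9][C@@H:7]2[CH:5]=[CH:3][C@@:6]1(F)[CH:1]=[CH:2]2>>O=[C:8]=[O:9].F[c:6]1[cH:3][cH:5][cH:7][cH:2][cH:1]1`. C6 carries the fluorine and the lactone carbon C8. C7 carries a hydrogen and the ring oxygen O9. These two bridgeheads hold the two bonds that must break, C6-C8 and C7-O9. Carbon dioxide leaves and a fluorobenzene remains. Two alkene bridges link C6 and C7, one through C1 and C2, the other through C3 and C5.

Now the one change. The methylthio member is `CS[C:2]1=[CH:1][C@@:6]2(F)[C:8](=O)[O:9][C@@H:7]1[CH:5]=[CH:3]2>>O=[C:8]=[O:9].CS[c:2]1[cH:7][cH:5][cH:3][c:6](F)[cH:1]1`. The methylthio group stands on C2, in the place of a hydrogen. C2 is an alkene carbon, double-bonded to C1 and single-bonded to C7. The group therefore sits next to an atom that loses a bond, on neither C6 nor C7.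

The forecaster reasoned that the methylthio group would feed electron density into the alkene between C1 and C2. The ring portion should carry a slight positive character as the bonds loosen and the leaving piece a slight negative one. A donor on that portion should stabilise this polarisation and should lower the barrier. The forecaster reasoned that the donation would land mostly on C1 next to C6 and would help the carbon-carbon bond there. The forecaster judged that sulfur would give weak help and that the effect should be small. The methylthio member should then have the lower barrier by a small margin.

In the calculation, barriers are counted from the reactant at its lowest located minimum; unless something else is named they are given in electronic energy, in the gas phase, at ωB97M-V/def2-TZVP//B3LYP-D3(BJ)/def2-SVP. The blind forecast that the methylthio member would have the lower barrier does not hold: the barrier in electronic energy above the reactant at its lowest located minimum at ωB97M-V/def2-TZVP//B3LYP-D3(BJ)/def2-SVP in the gas phase for the methylthio member, 20.8 kcal/mol, is higher than that for the hydrogen member, 18.0 kcal/mol. On the margin, the blind forecast of 1.5 kcal/mol for the gap by which the methylthio member would lie below the other, both barriers taken in electronic energy above the reactant at its lowest located minimum at ωB97M-V/def2-TZVP//B3LYP-D3(BJ)/def2-SVP in the gas phase, came out 4.3 kcal/mol too large. For the pair, the barrier in electronic energy above the reactant at its lowest located minimum at ωB97M-V/def2-TZVP//B3LYP-D3(BJ)/def2-SVP in the gas phase of the methylthio member lies 2.8 kcal/mol above that of the hydrogen member.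

Now the transition states. The group stands next to C7. I ask about C7-O9, then C6-C8. By bond order is meant the Wiberg bond order in the IAO basis, at B3LYP-D3(BJ)/def2-SVP. C7-O9 is further along than C6-C8 at the transition state of the hydrogen member. That is one member. Now the other: C7-O9 is further along than C6-C8 at the transition state of the methylthio member.

Where do these saddle points sit on the path? The transition state is early in both members. I set the two geometries side by side, and the two members are about the same in the C6-C8 distance, the C7-O9 distance, the mean share of their change in bond order that the two breaking bonds have made and the synchronicity, all at the transition state.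

Where does the step end? The reaction energy in electronic energy between the separate, relaxed molecules of the two sides at ωB97M-V/def2-TZVP//B3LYP-D3(BJ)/def2-SVP in the gas phase for the hydrogen member, -48.9 kcal/mol, is lower than that for the methylthio member, -45.5 kcal/mol.

I take one more look at the barriers, and the barrier in electronic energy above the reactant at its lowest located minimum at B3LYP-D3(BJ)/def2-SVP in the gas phase for the hydrogen member, 13.1 kcal/mol, is lower than that for the methylthio member, 15.7 kcal/mol.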